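The ketene `C=C[CH:4]=[C:8]=O` carries a vinyl group on C4. C4 also bears one hydrogen and is doubly bonded to C8, the central carbon of the ketene, which in turn is doubly bonded to oxygen. The partner, the vinyl ether `CCO[CH:3]=[CH2:6]`, carries an ethoxy group on C3, attached through its oxygen. C3 also bears one hydrogen and is doubly bonded to C6, a methylene end with nothing on it but two hydrogens. The reaction as drawn is `C=C[CH:4]=[C:8]=O.CCO[CH:3]=[CH2:6]>>C=C[C@@H:4]1[C:8](=O)[C@@H:3](OCC)[CH2:6]1`. As drawn, from left to right, this step is a [2+2] cycloaddition of a ketene with an alkene to a cyclobutanone.

Two bonds form, and each joins one molecule to the other. C4-C6 is a new bond between the vinyl-bearing carbon of the ketene and the methylene end of the alkene. C8-C3 is a new bond between the central carbon of the ketene and the carbon that carries the ethoxy group. C4-C8 drops to a single bond. C3-C6 drops to a single bond as well. The double bond of the vinyl group, the double bond from C8 to oxygen and the ethyl chain are drawn the same on both sides, and the product holds every atom of both molecules.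

What is new in the product is a four-membered carbon ring, closed through C4, C8, C3 and C6. C8 is now the ketone carbon of that ring, C4 bears the vinyl group and one hydrogen, C3 bears the ethoxy group and one hydrogen, and C6 is a ring methylene. C3 and C4 are both bonded to C8, and both are drawn as stereocentres.

On geometries from B3LYP-D3(BJ)/def2-SVP throughout: electronic energies in the gas phase, with barriers from the separated molecules. -6.9 kcal/mol: by so much this step's barrier moves from B3LYP/def2-SVP, 28.0 kcal/mol, to B3LYP-D3(BJ)/def2-SVP, 21.1 kcal/mol. That move has a median of -6.1 kcal/mol in its class (86 steps computed alike) and runs from -7.0 kcal/mol to -5.3 kcal/mol in eight of ten: this step lies inside that span. What to allow for on a next step of this class computed alike: 0.9 kcal/mol around the barrier at B3LYP/def2-SVP with the class's median added, as in eight of ten or more of these steps. This step's own sum, 21.9 kcal/mol, misses its barrier at B3LYP-D3(BJ)/def2-SVP by 0.8 kcal/mol: within the allowance.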